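`Cl[C:8]#[N+:2][O-:1].N#CC/[N:4]=[CH:7]/c1ccccc1>>N#CC[N:4]1[C:8](Cl)=[N:2][O:1][C@H:7]1c1ccccc1`

`Cl[C:8]#[N+:2][O-:1].FC(F)(F)/[N:4]=[CH:7]/c1ccccc1>>FC(F)(F)[N:4]1[C:8](Cl)=[N:2][O:1][C@@H:7]1c1ccccc1`

The pair shown is made of two reactions of a single class: from left to right as drawn, a 1,3-dipolar cycloaddition of a nitrile oxide to an imine each time.

Both the cyanomethyl member and the trifluoromethyl member have the same nitrile oxide on the left-hand side, `[O-:1][N+:2]#[C:8]Cl`: a chain of chlorine, C8, N2 and O1, with a triple bond C8-N2, a positive formal charge on N2 and a negative formal charge on O1. Beside it stands an imine, in which C7 bears a hydrogen and a phenyl ring and is joined to N4 by a double bond. The right-hand side of each reaction holds one molecule, with a five-membered ring of N4, C8, N2, O1 and C7. Two bonds form: C8-N4 and O1-C7. N4-C7 drops to a single bond. C8-N2 is a double bond on the right-hand side, and the formal charges on N2 and O1 are gone. No pair of atoms bonded on the left-hand side is unbonded on the right-hand side. The one group that differs stands on N4. In the cyanomethyl member it is the cyanomethyl group, whose methylene carbon binds N4 and carries a cyano group. In the trifluoromethyl member it is the trifluoromethyl group, whose carbon binds N4 and carries three fluorine atoms. On the left-hand side the group sits on an atom of the double bond N4-C7. On the right-hand side it sits on the ring atom N4, directly on the atom that has gained the new bond C8-N4.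

Either member's reaction energy is a difference between the separate, relaxed molecules of the two sides: right-hand side less left-hand side; in the solvent model no structure is relaxed again: reactants and products stand as optimised in the gas phase; only the medium changes; the reaction energies stay electronic and at B3LYP-D3(BJ)/def2-SVP; a difference of 1.0 kcal/mol or less is too close to call; above that, the lower reaction energy is the more negative or less positive one.

The reaction energies in the gas phase are -45.0 kcal/mol (the cyanomethyl member) and -39.3 kcal/mol (the trifluoromethyl member), so that the cyanomethyl member lies 5.7 kcal/mol lower.

The cyanomethyl member's reaction energy in a conductor-like polarizable continuum model of toluene amounts to -45.0 kcal/mol, the trifluoromethyl member's to -38.3 kcal/mol; the difference comes to 6.7 kcal/mol, and the lower value belongs to the cyanomethyl member.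

Subtracting the cyanomethyl member's reaction energy from the trifluoromethyl member's gives the energy of a formal exchange: the trifluoromethyl member's reaction forwards, the cyanomethyl member's backwards.

The cyanomethyl member's reaction energy shifts by 0.0 kcal/mol between the gas phase and the conductor-like model of toluene; the trifluoromethyl member's shifts by +1.0 kcal/mol: the difference goes from +5.7 kcal/mol to +6.7 kcal/mol, a change of 1.0 kcal/mol.

The count for this class covers 79 pairs built from 66 reactions: the median sizes are 0.4 kcal/mol for the shift of a reaction energy and 0.4 kcal/mol for the change of a difference; in eight pairs out of ten the change stays at 0.8 kcal/mol or less; 66 pairs can be ranked in the gas phase, and in the conductor-like model of toluene the ranking is unchanged in 65, reversed in none and lost, as too close, in 1; this pair was itself counted.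

Looking ahead to the next pair of this class, the difference in the gas phase serves as the estimate in the conductor-like model of toluene, to within 0.8 kcal/mol eight times out of ten; in 65 of the 66 ranked pairs the lower member stays the same; single reaction energies are shifted no more than differences in this class: 0.4 kcal/mol against 0.4 kcal/mol in the median; the accuracy of the continuum model is not what these counts test.

This pair's own difference changes by 1.0 kcal/mol between the two settings, outside the rule's 0.8 kcal/mol; in the gas phase as in the conductor-like model of toluene, the lower reaction energy belongs to the cyanomethyl member.

How often such an estimate holds was counted on some computed cases of the class; for further cases it may hold less often.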